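Start with the drawing: `[CH:7]#[N+:1][NH-:4].C[C@H](C(F)(F)F)[CH:9]=[O:6]>>C[C@H](C(F)(F)F)[C@@H:9]1[NH:4][N:1]=[CH:7][O:6]1`. Partner A is `[CH:7]#[N+:1][NH-:4]`, which bears N1, N4 and C7, and partner B is `C[C@@H]([CH:9]=[O:6])C(F)(F)F`, which bears O6 and C9. On partner B, the carbonyl carbon C9 carries one hydrogen, and the carbon next to it carries a methyl group, a trifluoromethyl group and a hydrogen. On partner A, C7 at one end carries one hydrogen and is triple-bonded to N1, which bears the formal positive charge. N4 at the other end carries one hydrogen and the formal negative charge. As drawn, from left to right, this step is a 1,3-dipolar cycloaddition of a nitrile imine to a carbonyl group.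

Two bonds have to form, C7-O6 and N4-C9, and they close a five-membered ring of O6, C7, N1, N4 and C9. O6-C9 drops to a single bond. C7-N1 is drawn triple on the left and double on the right. N1-N4 is drawn single on both sides. The carbon with the methyl and trifluoromethyl groups stays outside the ring, attached to C9. That leaves the questions a synthetic chemist puts to this step: what does the structure at the top of the climb look like, which partner gives electrons, what does it cost to bend each partner into shape, and how high is the climb?

At the saddle point the calculation has C7-O6 at 2.10 Å and N4-C9 at 2.15 Å at the transition state. The finished ring has C7-O6 measuring 1.36 Å at the product end of the path and N4-C9 measuring 1.47 Å. Bond orders are Wiberg bond orders in the IAO basis and charges are IAO charges, at B3LYP-D3(BJ)/def2-SVP. How far has each new bond come? C7-O6 has made 24% of its change in bond order at the transition state, and N4-C9 has made 33% of its change in bond order. The other bonds of the ring-to-be stand at a C7-N1 bond order of 2.22, an O6-C9 bond order of 1.61 and an N1-N4 bond order of 1.37. The saddle point is early, and the path runs in one stage.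

Which partner gives electrons? The gap from the HOMO of partner A to the LUMO of partner B at B3LYP-D3(BJ)/def2-SVP, 5.2 eV, is smaller than the gap from the HOMO of partner B to the LUMO of partner A at B3LYP-D3(BJ)/def2-SVP, 6.8 eV. Now the charges at the atoms joining up. On partner A there is a charge of -0.18 e on C7 at the reactant end of the path and a charge of 0.00 e on C7 at the transition state. On partner B there is a charge of -0.37 e on O6 at the reactant end of the path and a charge of -0.43 e on O6 at the transition state.

Next comes the cost of bending the two molecules into shape. Barriers are counted from the separated molecules; unless something else is named they are given in electronic energy, in the gas phase, at ωB97M-V/def2-TZVP//B3LYP-D3(BJ)/def2-SVP. The electronic distortion energy of partner A at B3LYP-D3(BJ)/def2-SVP in the gas phase, 16.6 kcal/mol, is larger than that of partner B, 7.2 kcal/mol. Against that bill stands an electronic interaction energy of -20.5 kcal/mol between the two distorted partners at the transition state at B3LYP-D3(BJ)/def2-SVP in the gas phase. How high is the climb, then? The calculation gives a 5.0 kcal/mol barrier in electronic energy above the separated molecules at ωB97M-V/def2-TZVP//B3LYP-D3(BJ)/def2-SVP in the gas phase. The step closes with a reaction energy in electronic energy between the separate, relaxed molecules of the two sides at ωB97M-V/def2-TZVP//B3LYP-D3(BJ)/def2-SVP in the gas phase that comes to -59.2 kcal/mol.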